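The 4-bromophenyl member is `C[N+:1]([B-:3](F)(F)[CH2:9][C:8](c1ccc(Br)cc1)=[CH2:5])=[CH2:6]>>C[N:1]([B:3](F)F)[CH2:6][CH2:5][C:8](c1ccc(Br)cc1)=[CH2:9]`, and the 2-furyl member is `C[N+:1]([B-:3](F)(F)[CH2:9][C:8](c1ccco1)=[CH2:5])=[CH2:6]>>C[N:1]([B:3](F)F)[CH2:6][CH2:5][C:8](c1ccco1)=[CH2:9]`.

One class holds both reactions shown: taken from left to right as drawn, either one is a transfer of the allyl group from boron to the imine carbon within the adduct of an allylborane with an imine, over a ring of six, giving an aminoborane.

The labelled atoms N1, B3, C5, C6, C8 and C9 are common to the 4-bromophenyl member and the 2-furyl member, and they are connected alike in both. Each left-hand side is one molecule. In it N1 carries a positive formal charge, a methyl group and a double bond to the methylene carbon C6, and is bonded to B3. B3 carries a negative formal charge, two fluorine atoms and the methylene carbon C9. C9 is joined to C8, which has a double bond to the terminal methylene carbon C5. Each right-hand side is also one molecule, with no formal charges: a chain links N1 through C6 and C5 to C8, and C9 is a terminal methylene carbon. The right-hand side has the new bond C5-C6, and C9-B3 is lost. N1-C6 drops to a single bond, C5-C8 drops to a single bond, and C8-C9 rises to a double bond.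

The one group that is changed stands on C8. In the 4-bromophenyl member it is a six-membered carbon ring with bromine at the para position; in the 2-furyl member it is a five-membered ring joined through the carbon next to its oxygen. On both sides of each reaction this group is bonded directly to C8, an atom whose bonds change. C8 itself belongs to neither C5-C6 nor C9-B3.

Structures are not part of the comparison: reactants and products are those optimised at B3LYP-D3(BJ)/def2-SVP for both levels; a reaction energy is, for both members, the difference between the reactant and the product, each at its lowest located minimum, left-hand side subtracted from right-hand side; the reaction energies compared are electronic ones, for the gas phase; which member has the lower, that is the more negative, reaction energy is said only for differences above 1.0 kcal/mol.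

The 4-bromophenyl member's reaction energy at M06-2X/def2-TZVP amounts to -25.1 kcal/mol, the 2-furyl member's to -24.0 kcal/mol; the 4-bromophenyl member's reaction energy is the lower of the two, by 1.1 kcal/mol.

At ωB97M-V/def2-TZVP the reaction energy of the 4-bromophenyl member is -25.1 kcal/mol and that of the 2-furyl member -24.0 kcal/mol; the difference comes to 1.1 kcal/mol, and the lower value belongs to the 4-bromophenyl member.

The 2-furyl member's reaction energy less the 4-bromophenyl member's equals the energy of an exchange on paper, in which the 2-furyl member's reaction runs forwards and the 4-bromophenyl member's backwards.

Putting ωB97M-V/def2-TZVP in place of M06-2X/def2-TZVP shifts the 4-bromophenyl member's reaction energy by 0.0 kcal/mol and the 2-furyl member's by 0.0 kcal/mol: the difference stays at +1.1 kcal/mol, the same to the tenth.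

Within the class (182 counted pairs from 134 reactions), this change of level shifts a reaction energy by 0.3 kcal/mol and the difference within a pair by 0.2 kcal/mol, median sizes; in eight pairs out of ten the difference changes by at most 0.3 kcal/mol; a lower member is named at M06-2X/def2-TZVP in 128 pairs; at ωB97M-V/def2-TZVP that member stays lower in 113, gives way in none, and the call is too close in 15; the pairs counted for the class include this pair.

In the case of one more pair from this class, estimate the difference at ωB97M-V/def2-TZVP by the one at M06-2X/def2-TZVP; eight times out of ten the two lie within 0.3 kcal/mol; the ranking is kept in 113 of 128 ranked pairs; a difference changes by 0.2 kcal/mol in the median, a reaction energy on its own shifts by 0.3 kcal/mol: more, though not twice as much; agreement between the two settings is counted; the accuracy of either level is a separate matter.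

In this pair the difference is the same to the tenth at both settings, within the rule's 0.3 kcal/mol; the ranking is the same both times: the 4-bromophenyl member lies lower at M06-2X/def2-TZVP and at ωB97M-V/def2-TZVP.

How often such an estimate holds was counted on some computed cases of the class; for further cases it may hold less often.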